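The forecaster had the structures to go on, along with the bonds that change, the level, the medium and what was asked; it had no number of the calculation at all. Worth keeping that in mind while rereading these notes. The step as drawn is `Cl/[CH:7]=[CH:9]/[CH:4]=[CH2:3].O=C[C:1](F)=[CH2:5]>>O=C[C@@:1]1(F)[C@H:7](Cl)[CH:9]=[CH:4][CH2:3][CH2:5]1`. The step drawn here, read from left to right, is a Diels-Alder reaction. Partner A is `[CH2:3]=[CH:4]/[CH:9]=[CH:7]/Cl`, which bears C3, C4, C7 and C9, and partner B is `[CH2:5]=[C:1](F)C=O`, which bears C1 and C5.

First, what the drawing alone gives. In the chain of partner A, C7 carries the chlorine and C3 is a bare methylene end. In partner B, C1 carries the fluorine and the formyl group, and C5 is a methylene end. Two bonds form, C3-C5 and C7-C1, and the product holds a six-membered ring. C4-C9 rises to a double bond, while C3-C4, C9-C7 and C5-C1 each drop to a single bond.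

Now the forecaster's line of thought. The forecaster reasoned that the aldehyde group would put the strongest accepting character on C5. It reasoned that the chlorine on C7 would make the remote end, C3, the more nucleophilic one. From those two points the forecaster concluded that C3-C5 should be the short bond at the transition state. It expected C7-C1 to stay long because that bond would have to build a quaternary centre beside the carbon bearing chlorine. The forecaster pictured a central transition state overall. On the barrier, the forecaster reasoned that closing C7-C1 between two substituted carbons would cost energy. It expected the fluorine and the aldehyde group to keep that cost in bounds by making partner B electron-poor.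

On to the calculation, which locates a saddle point with a single imaginary frequency of 485i cm-1, and the path runs in one stage. How long are the forming bonds there? The optimised structure has C3-C5 at 2.01 Å at the transition state. The forecast of 2.14 Å for C3-C5 was 0.13 Å too long, which counts as a hit. The second forming bond stands at C7-C1 at 2.65 Å. The forecast of 2.58 Å for C7-C1 was 0.07 Å too short, which counts as a hit. The ring then closes with C3-C5 at 1.53 Å at the product end of the path and C7-C1 at 1.53 Å.

Lengths alone leave the position on the path open, so bond orders are next. Charges are IAO charges and bond orders are Wiberg bond orders in the IAO basis. The two forming bonds show C3-C5 with a bond order of 0.49 at the transition state and C7-C1 with a bond order of 0.18. Within partner A the transition state carries C4-C9 with a bond order of 1.35, C3-C4 with a bond order of 1.42 and C9-C7 with a bond order of 1.54. Partner B contributes C5-C1 with a bond order of 1.39. On average the two forming bonds stand at 34% of their change in bond order, with a synchronicity of 0.54 at the transition state. The blind forecast that the transition state would be central does not hold: this is an early transition state.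

What about the motion at the saddle point itself? Along the path C3-C5 changes before C7-C1, and of the stretching of the two forming bonds in the imaginary mode, C3-C5 makes up 87%. How much charge has crossed by then? Partner A has given up 0.11 e of charge at the transition state, and partner B has taken up 0.11 e of charge at the transition state. For the frontier orbitals, the gap from the HOMO of partner B to the LUMO of partner A at B3LYP-D3(BJ)/def2-SVP, 6.4 eV, is larger than the gap from the HOMO of partner A to the LUMO of partner B at B3LYP-D3(BJ)/def2-SVP, 4.1 eV.

That leaves the energy, kept for the end of these notes on purpose. Unless something else is named, an energy here is an enthalpy at B3LYP-D3(BJ)/def2-SVP in the gas phase and a barrier is counted from the separated molecules. The split into distortion and interaction goes like this: the 16.8 kcal/mol of electronic energy to distort partner A, the 9.9 kcal/mol of electronic energy to distort partner B and the electronic interaction energy of -16.6 kcal/mol between them add up to the barrier of 10.1 kcal/mol in electronic energy above the separated molecules at B3LYP-D3(BJ)/def2-SVP in the gas phase. The full step comes with a reaction energy of -41.5 kcal/mol in enthalpy between the separate, relaxed molecules of the two sides at B3LYP-D3(BJ)/def2-SVP in the gas phase. One alternative on the climb is a barrier that comes to 19.8 kcal/mol in enthalpy above the separated molecules at B3LYP/6-31G(d)//B3LYP-D3(BJ)/def2-SVP in the gas phase. Another is a barrier that comes to 15.7 kcal/mol in enthalpy above the separated molecules at M06-2X/6-311+G(d,p)//B3LYP-D3(BJ)/def2-SVP in the gas phase. Finally there is a barrier that comes to 11.2 kcal/mol in enthalpy above the separated molecules at B3LYP-D3(BJ)/def2-SVP in the gas phase. The blind forecast of 18.0 kcal/mol for the barrier in enthalpy above the separated molecules at B3LYP-D3(BJ)/def2-SVP in the gas phase was 6.8 kcal/mol too high.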